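Which bonds have to be made and broken in `C[S@:3]([CH2:6][CH3:1])=[N:5]S(=O)(=O)C1CCC1>>[CH2:1]=[CH2:6].C[S:3][NH:5]S(=O)(=O)C1CCC1`, and how large is the barrier of that step?

H1-N5 forms, H1-C1 breaks and C6-S3 breaks. As drawn, from left to right, this step is a syn elimination of a sulfilimine over five centres, the nitrogen taking the beta hydrogen, giving an alkene and a sulfenamide.

Take the reactant, the sulfilimine, atom by atom. S3 is drawn with a defined configuration, and it bears a methyl group, an ethyl chain and a double bond to N5. The drawing puts no formal charge on S3 or on N5. Reading outward from S3 along the ethyl chain, C6 is the methylene carbon, then comes C1, the methyl end, and H1 is one of the three hydrogens bonded to C1. N5 has no hydrogen in the reactant, and its other bond goes to a sulfonyl group. The sulfur of that group carries two oxygens and a ring of four carbon atoms.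

Among the products, C1-C6 rises to a double bond, and C1 and C6 each bear two hydrogens in ethylene. The other product is the sulfenamide, where S3 bears the methyl group and a single bond to N5, and N5 now bears the former H1 beside the sulfonyl group.

One level throughout, B3LYP-D3(BJ)/def2-SVP, gas phase, geometries and harmonic frequencies included; in this class one molecule passes through the saddle point; each barrier is taken from the reactant at its lowest located minimum. A barrier with zero-point energy is the electronic barrier plus the change in the energy that vibrations retain at absolute zero. This step has an electronic barrier of 25.1 kcal/mol; with zero-point energy it stands at 21.3 kcal/mol: a correction of -3.8 kcal/mol. With 95 of the class's steps counted the median correction is -3.7 kcal/mol; four in five range from -3.9 kcal/mol to -3.5 kcal/mol; the step told here lies inside that range. Expect a further step's barrier with zero-point energy to be its electronic barrier less 3.7 kcal/mol, with a margin of 0.2 kcal/mol, as in at least four of five counted steps of the class. 25.1 kcal/mol less 3.7 kcal/mol leaves 21.4 kcal/mol; computed: 21.3 kcal/mol; the gap, 0.1 kcal/mol, lies inside the margin. With the geometries unchanged, a better level, ωB97M-V/def2-TZVP, gives this step an electronic barrier of 34.1 kcal/mol.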